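I begin with the drawing: `C[C:7](C)(C)[C@@H:6]1[CH2:1][CH2:3][C@@H:5]([C:2](=O)N2C[C@H]3CN(c4ccccn4)C[C@H]3C2)[CH2:4][CH2:8]1`. I start at the far end, at the pyridine ring. The carbon beside its ring nitrogen is bonded to a nitrogen of a fused pair of five-membered rings. The other nitrogen of that pair is bonded to C2, which carries a carbonyl oxygen. C2 is bonded to C5. There I reach the six-membered ring, C6-C8-C4-C5-C3-C1. Across it, C6 carries C7, the centre of a tert-butyl group. This ring is the moving part. What happens here is a cyclohexane ring passing out of its chair. The chair is the one in which C7 on C6 is equatorial and C2 on C5 is equatorial. The two minima are a chair and a twist-boat. Energies and coordinates come from OrbMol v2, which is a neural network potential.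

The forecaster saw both substituents equatorial at opposite ends of the ring and judged the starting chair a deep, relaxed minimum with almost no strain to release. Leaving it meant forcing one end of the ring through a half-chair-like region where several ring torsions approached eclipsing, and the forecaster took that torsional cost as the main term, starting from the value for the unsubstituted ring. The tert-butyl group was thought to add a little, as C7 pressed against neighbouring ring hydrogens while the torsions around C6 flattened, though the path could spare it by flattening the ring away from C6. The amide at C5 looked like a spectator, its carbonyl free to rotate and the bicyclic amine and pyridine ring far away. In the twist-boat the forecaster saw both substituents able to point outward, with no true axial penalty. The end point was therefore placed a little above the parent gap, with a small extra cost from the tert-butyl group, and the barrier a little above the parent value.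

Now I turn to the numbers. The potential was fitted to ωB97M-V in def2-TZVPD. The ring's puckering amplitude reads 0.59 Å in the transition state, against 0.58 Å in the chair and 0.78 Å in the twist-boat. Gas-phase electronic energy is meant, measured from the starting minimum. The computation returns a 10.5 kcal/mol barrier. A single starting conformer underlies the barrier. The forecast of 11.5 kcal/mol for the barrier lay 1.0 kcal/mol too high. The end lies 5.1 kcal/mol above the start. For end minus start the guess came to 6.5 kcal/mol, 1.4 kcal/mol too high. I also find a barrier of 5.4 kcal/mol for the way back. This is the first leg of a ring inversion; the way on to the other chair was not computed.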